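The bonds at stake can be read from the reaction as drawn, `C[C:9]#[N+:8][CH-:6]/[C:1](C(F)(F)F)=[N:4]/C>>C[c:9]1[n:8][cH:6][c:1](C(F)(F)F)[n:4]1C`: C9-N4 has to be made, and C6-C1, C9-N8 and C1-N4 each change their order. As drawn, from left to right, this step is a ring closure of a C-imidoyl nitrile ylide to an imidazole. The reactant is an open chain of five heavy atoms running C9, N8, C6, C1, N4, and the two ends of that chain are the atoms that meet. C9 is the carbon of the nitrile unit: it carries a methyl group and is triple-bonded to N8. N8 carries the formal positive charge and has C6 as its only other neighbour. C6 carries the formal negative charge and one hydrogen, and is joined by a single bond to C1. C1 is the imine carbon; beside C6 it holds a trifluoromethyl group and a double bond to N4. N4 carries a methyl group, and no charge stands on it as drawn. In the product, C9-N4 closes the five-membered ring of the imidazole, with N4 bonded to C9, C1 and its methyl group. C6-C1 rises to a double bond, C1-N4 drops to a single bond, and the triple bond C9-N8 is a double bond in the Kekulé drawing of the ring. The two formal charges are gone, leaving a neutral molecule: N8 has two ring neighbours and no substituent, while C6 keeps its hydrogen, C1 its trifluoromethyl group and C9 its methyl group. On geometries from B3LYP-D3(BJ)/def2-SVP throughout: electronic energies in the gas phase, with barriers from the reactant at its lowest located minimum. 1.5 kcal/mol at B3LYP-D3(BJ)/def2-SVP, 1.8 kcal/mol at B3LYP-D3(BJ)/def2-TZVP: this step's barrier moves by +0.3 kcal/mol between the two. That move has a median of +0.4 kcal/mol in its class (40 steps computed alike) and runs from -0.1 kcal/mol to +0.7 kcal/mol in eight of ten: this step lies inside that span. A small median move, +0.4 kcal/mol: what counts on a next step of this class computed alike is the allowance, 0.5 kcal/mol around the barrier at B3LYP-D3(BJ)/def2-SVP with the median added: it held in eight of ten or more of these steps. This step's own sum, 1.9 kcal/mol, misses its barrier at B3LYP-D3(BJ)/def2-TZVP by 0.1 kcal/mol: within the allowance; without the median added the miss is 0.3 kcal/mol; this step is one of the 40 steps counted.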